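A cyano group stands on each of the three reacting carbons of `C/[N+:4]([O-:7])=[CH:5]/C#N.N#C[C:8]#[C:1]C#N>>C[N:4]1[O:7][C:1](C#N)=[C:8](C#N)[C@H:5]1C#N`. As drawn, from left to right, this step is a 1,3-dipolar cycloaddition of a nitrone to an alkyne. The nitrone, `C/[N+:4]([O-:7])=[CH:5]/C#N`, has a nitrogen, N4, that bears a methyl group and a formal positive charge. N4 is joined to O7, which carries the formal negative charge, and by a double bond to C5. C5 bears one hydrogen and a cyano group. The alkyne, `N#C[C:8]#[C:1]C#N`, has a triple bond between C8 and C1, and each of these carbons carries one cyano group and nothing else. The two ends of the alkyne are identical as drawn, so the labels alone tell them apart: C8 is the carbon that meets C5, and C1 is the carbon that meets O7. Two bonds form. C5-C8 joins the carbon end of the nitrone to one alkyne carbon, and O7-C1 joins its oxygen end to the other. In the same step, C5-N4 drops to a single bond and C8-C1 drops to a double bond. No atom leaves, and all three cyano groups and the methyl group are carried into the product unchanged as drawn. The product, `C[N:4]1[O:7][C:1](C#N)=[C:8](C#N)[C@H:5]1C#N`, is a neutral molecule with a new five-membered ring made up of N4, O7, C1, C8 and C5. In this ring, C8-C1 is the double bond, with a cyano group on each carbon, and C5 is a stereocentre bearing hydrogen and cyano. The geometries come from B3LYP-D3(BJ)/def2-SVP; the barriers, electronic energies in the gas phase, count from the separated molecules. Between B3LYP-D3(BJ)/def2-SVP and B3LYP-D3(BJ)/def2-TZVP this step's barrier moves by +3.4 kcal/mol: from 8.7 kcal/mol to 12.1 kcal/mol. Over 194 steps of the class, computed alike, that change has a median of +4.6 kcal/mol; its middle eight tenths run from +3.8 kcal/mol to +5.4 kcal/mol: this step lies under the lower end of that span. A next step of this class computed alike: its barrier at B3LYP-D3(BJ)/def2-SVP plus the class's median, give or take 0.8 kcal/mol, is what to expect at B3LYP-D3(BJ)/def2-TZVP: it held in eight of ten or more of these steps. For this step the sum did not come within the allowance: 13.3 kcal/mol, 1.2 kcal/mol from its barrier at B3LYP-D3(BJ)/def2-TZVP.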